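Let us put the step on the board: `c1(c(N(C[CH:8]=[CH2:7])C(=O)c2ccc(c(c2)F)F)[c:1]c(cc1)S(NC1CCCC1)(=O)=O)F>>C1(CCCC1)NS(=O)(c1ccc(c2[c:1]1[C@@H:8](CN2C(c1ccc(c(F)c1)F)=O)[CH2:7])F)=O`. We have one bond to make, C8-C1, and C7-C8 becomes single; nothing drawn here breaks. In kind, the step is a closure of a five-membered ring by an aryl radical onto an allyl group.

Now we read the neighbours of the reacting atoms. In the reactant C1 carries the unpaired electron, and it sits on the ring between two carbons: one bears the amide nitrogen, the other bears the cyclopentyl sulfonamide group. That nitrogen also carries the difluorobenzoyl group and the allyl group. C8 is the inner alkene carbon, one methylene away from the nitrogen, and C7 is the methylene end of the alkene. In the product C7 carries the unpaired electron, and the new ring holds the nitrogen, that methylene, C8, C1 and the ring carbon bearing the nitrogen.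

So we have questions for the transition state. How far apart are C8 and C1 there, and how much has C7-C8 changed? The computed structure shows C8-C1 of length 2.30 Å at the transition state, against C8-C1 measuring 1.53 Å in the path's last minimum. For the alkene bond, we compare C7-C8 measuring 1.33 Å at the path's reactant end, C7-C8 measuring 1.35 Å in the transition structure and C7-C8 measuring 1.48 Å at the path's end.

How high is the barrier, and what separates reactant and product in energy? We now need energies, and energies are gas-phase electronic energy, counted from the path's first minimum. The origin of energies and coordinates is OrbMol v2 (a neural network potential). For this closure the calculation shows a barrier that comes to 1.3 kcal/mol. The step comes with a -31.2 kcal/mol reaction energy between the path's two minima. The path started from a single starting conformer. The potential approximates ωB97M-V with def2-TZVPD.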